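What sits at the reacting atoms of `[CH:7]#[N+:9][CH2-:3].CCC[C:2]#[N:6]>>CCC[C:2]1=[N:6][CH2:3][N:9]=[CH:7]1`? In the nitrile ylide `[CH:7]#[N+:9][CH2-:3]`, C7 bears one hydrogen and a triple bond to N9, C3 is a methylene end with a formal negative charge, and N9 between them carries the formal positive charge. In `CCC[C:2]#[N:6]`, C2 bears a propyl group and a triple bond to N6, and N6 bears no further group.

The step drawn here, read from left to right, is a 1,3-dipolar cycloaddition of a nitrile ylide to a cyano group.

Which bonds are new? C7-C2 forms between the hydrogen-bearing end of the ylide and the cyano carbon, and C3-N6 forms between the methylene end and the cyano nitrogen.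

What does the product hold? The product `CCC[C:2]1=[N:6][CH2:3][N:9]=[CH:7]1` has a five-membered ring of C2, N6, C3, N9 and C7. In it, C2 bears the propyl group and a double bond to N6, C3 is a methylene between two nitrogens, and C7 bears its hydrogen and a double bond to N9.

Gas phase, electronic energies, barriers from the separated molecules; the geometries come from B3LYP-D3(BJ)/def2-SVP.

From B3LYP/def2-SVP to B3LYP-D3(BJ)/def2-SVP this step's barrier goes from 11.5 kcal/mol to 6.8 kcal/mol: by -4.7 kcal/mol.

Computed alike, 34 steps of its class show a median move of -6.2 kcal/mol; the middle eight tenths reach from -8.2 kcal/mol to -5.1 kcal/mol: this step lies over the upper end of that span.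

The barrier at B3LYP-D3(BJ)/def2-SVP of a next step computed alike is estimated by its barrier at B3LYP/def2-SVP with the class's median added, give or take 2.0 kcal/mol: in eight of ten cases or more a counted step stayed within the allowance.

By themselves this step's two barriers differ by 4.7 kcal/mol; the sum with the median is 5.3 kcal/mol, 1.5 kcal/mol the distance left: within the allowance; the allowance is the greater distance from the median to an end of the span, so a step past the end nearer the median may still lie within it.

This step is itself among the 34 steps counted.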